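The two ends of the diene carry different groups, and the aldehyde carries a cyclic acetal: `C/[CH:3]=[CH:1]/[CH:2]=[CH:4]/Cl.C1COC([CH:9]=[O:7])O1>>C[C@@H:3]1[CH:1]=[CH:2][C@H:4](Cl)[C@@H:9](C2OCCO2)[O:7]1`. C3 bears the methyl group and C4 bears the chlorine. C9 is the carbonyl carbon, joined to O7 and to the acetal ring. The step drawn here, read from left to right, is a hetero-Diels-Alder reaction of a diene with a heterodienophile. Two bonds form: C4-C9 closes and C3-O7 closes, and the product has a six-membered ring. C9-O7, C4-C2 and C1-C3 each drop to a single bond, while C2-C1 rises to a double bond.

The forecaster reasoned that the acetal group should activate the carbonyl only modestly. It assumed that the methyl and the chlorine would deliver no strong electronic acceleration. The forecaster expected a high barrier for an uncatalyzed aldehyde as the two-atom partner. The forecaster reasoned that two pi bonds should give way to two new sigma bonds with a release of energy. It thought the strong carbon-oxygen pi bond and the three ring substituents, two of them adjacent, should make the step less favourable than the all-carbon version. The forecaster expected a moderately exothermic step.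

How high is the saddle point? Unless the sentence names something else, read every energy as electronic energy at ωB97M-V/def2-TZVP on geometries from B3LYP-D3(BJ)/def2-SVP in the gas phase and every barrier as measured from the separated molecules. The calculation gives a barrier of 16.8 kcal/mol at ωB97M-V/def2-TZVP//B3LYP-D3(BJ)/def2-SVP in the gas phase, in electronic energy, above the separated molecules. The blind forecast of 28.0 kcal/mol for the barrier in electronic energy above the separated molecules at ωB97M-V/def2-TZVP//B3LYP-D3(BJ)/def2-SVP in the gas phase turned out 11.2 kcal/mol too high.

The vibrational terms enter one at a time. First comes a barrier of 19.0 kcal/mol at ωB97M-V/def2-TZVP//B3LYP-D3(BJ)/def2-SVP in the gas phase, in electronic energy with zero-point energy, above the separated molecules. The enthalpy of activation is the heat content of the transition state minus that of the starting point, with zero-point and thermal vibrational energy included. For this step that quantity is a barrier of 18.0 kcal/mol at ωB97M-V/def2-TZVP//B3LYP-D3(BJ)/def2-SVP in the gas phase, in enthalpy, above the separated molecules. Next comes a barrier of 33.1 kcal/mol at ωB97M-V/def2-TZVP//B3LYP-D3(BJ)/def2-SVP in the gas phase, in free energy (harmonic, 1 atm), above the separated molecules. A different treatment of the soft vibrations brings a barrier of 33.5 kcal/mol at ωB97M-V/def2-TZVP//B3LYP-D3(BJ)/def2-SVP in the gas phase, in free energy (low modes after Grimme, 1 atm), above the separated molecules. A change of standard state brings a barrier of 31.2 kcal/mol at ωB97M-V/def2-TZVP//B3LYP-D3(BJ)/def2-SVP in the gas phase, in free energy (harmonic, 1 M), above the separated molecules. With both changes in place the value is a barrier of 31.6 kcal/mol at ωB97M-V/def2-TZVP//B3LYP-D3(BJ)/def2-SVP in the gas phase, in free energy (low modes after Grimme, 1 M), above the separated molecules.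

The count can also begin where the two molecules already touch. From that zero the calculation reaches a barrier of 20.2 kcal/mol at ωB97M-V/def2-TZVP//B3LYP-D3(BJ)/def2-SVP in the gas phase, in electronic energy, above the complex of the two partners. The same saddle point also carries a barrier of 24.7 kcal/mol at ωB97M-V/def2-TZVP//B3LYP-D3(BJ)/def2-SVP in the gas phase, in free energy (harmonic, 1 atm), above the complex of the two partners.

Where does the step lead? The reaction has a -33.2 kcal/mol reaction energy at ωB97M-V/def2-TZVP//B3LYP-D3(BJ)/def2-SVP in the gas phase, in electronic energy, between the separate, relaxed molecules of the two sides. The blind forecast of -13.0 kcal/mol for the reaction energy in electronic energy between the separate, relaxed molecules of the two sides at ωB97M-V/def2-TZVP//B3LYP-D3(BJ)/def2-SVP in the gas phase turned out 20.2 kcal/mol too high. The path has a -25.5 kcal/mol reaction energy at ωB97M-V/def2-TZVP//B3LYP-D3(BJ)/def2-SVP in the gas phase, in electronic energy, between the minima at the two ends of the path.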